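I begin with the drawing. Here is the step: `Cc1ccc([C:2]#[N+:4][CH-:9][C:5](C)=[CH2:1])cc1>>Cc1ccc([C:2]2=[N:4][CH:9]=[C:5](C)[CH2:1]2)cc1`. C2 carries a benzene ring, and that ring bears a methyl group opposite its link to C2. C2 is triple-bonded to N4, which has the formal positive charge. N4 is bonded to C9, which has the formal negative charge and one hydrogen. C9 is bonded to C5. C5 carries a methyl group and is double-bonded to C1, a methylene end. So C2 and C1 stand at the two ends of one chain. C2-C1 forms, and that is the one new bond. C5-C1 drops to a single bond. C9-C5 rises to a double bond. C2-N4 drops to a double bond. The product holds a five-membered ring.

The step drawn here, read from left to right, is a 1,5-electrocyclisation of a C-vinyl nitrile ylide.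

Now my questions. How high is the barrier? From which point do I count it? How far does the number move with the level and the medium?

I fix the convention now: unless something else is named, an energy here is an electronic energy at ωB97M-V/def2-TZVP on geometries from B3LYP-D3(BJ)/def2-SVP in the gas phase and a barrier is counted from the reactant at its lowest located minimum. For this step the calculation gives a barrier of 10.6 kcal/mol above the reactant at its lowest located minimum, in electronic energy at ωB97M-V/def2-TZVP//B3LYP-D3(BJ)/def2-SVP in the gas phase.

Next I change the starting point of the count. That yields a barrier of 9.5 kcal/mol above the minimum at the reactant end of the path, in electronic energy at ωB97M-V/def2-TZVP//B3LYP-D3(BJ)/def2-SVP in the gas phase.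

Now the level. What do other levels make of this same saddle point? Keeping the structures of the saddle point and of the minima on both sides as B3LYP-D3(BJ)/def2-SVP gave them, the barrier in electronic energy above the reactant at its lowest located minimum in the gas phase is 12.8 kcal/mol at B3LYP-D3(BJ)/def2-SVP, 13.6 kcal/mol at M06-2X/def2-TZVP, 11.8 kcal/mol at ωB97X-D/6-311+G(d,p) and 10.6 kcal/mol at ωB97M-V/def2-TZVP. I take one shift against the geometry's own level. Going from B3LYP-D3(BJ)/def2-SVP to M06-2X/def2-TZVP//B3LYP-D3(BJ)/def2-SVP, in electronic energy in the gas phase, moves the barrier, counted from the reactant at its lowest located minimum, by 0.8 kcal/mol: the two values count as about the same.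

Last, I swap the medium, with two models for each of two solvents. At B3LYP-D3(BJ)/def2-SVP, in electronic energy, a conductor-like polarizable continuum model of acetonitrile in place of the gas phase moves the barrier, counted from the reactant at its lowest located minimum, by 0.3 kcal/mol: the two values count as about the same. The second model of that solvent comes next. At B3LYP-D3(BJ)/def2-SVP, in electronic energy, the SMD (solvation model based on density) continuum model of acetonitrile in place of the gas phase moves the barrier, counted from the reactant at its lowest located minimum, by 0.0 kcal/mol: the two values count as about the same. I turn to the other solvent. At B3LYP-D3(BJ)/def2-SVP, in electronic energy, a conductor-like polarizable continuum model of toluene in place of the gas phase moves the barrier, counted from the reactant at its lowest located minimum, by 0.2 kcal/mol: the two values count as about the same. One model remains. At B3LYP-D3(BJ)/def2-SVP, in electronic energy, the SMD (solvation model based on density) continuum model of toluene in place of the gas phase moves the barrier, counted from the reactant at its lowest located minimum, by 0.6 kcal/mol: the two values count as about the same.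

Where does the step lead? The step has a reaction energy of -50.9 kcal/mol between the minima at the two ends of the path, in electronic energy at ωB97M-V/def2-TZVP//B3LYP-D3(BJ)/def2-SVP in the gas phase. The step shows a reaction energy of -43.7 kcal/mol between the minima at the two ends of the path, in electronic energy at B3LYP-D3(BJ)/def2-SVP in the gas phase.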